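First sight of the structures, `[CH:3]#[N+:2][S-:7].N#CCOC(=O)[CH:6]=[CH2:4]>>N#CCOC(=O)[C@@H:6]1[CH:3]=[N:2][S:7][CH2:4]1`, is where the forecast starts. The forecaster pictured a linear three-atom unit running from C3 through N2 to S7 that would add across a carbon-carbon double bond.

The step drawn here, read from left to right, is a 1,3-dipolar cycloaddition of a nitrile sulfide to an alkene. Partner A is `[CH:3]#[N+:2][S-:7]`, which bears N2, C3 and S7, and partner B is `[CH2:4]=[CH:6]C(=O)OCC#N`, which bears C4 and C6. Partner A has C3 joined to N2 by a triple bond, with a formal positive charge on N2 and a formal negative charge on S7. Partner B has the double bond C6-C4. C6 bears the ester group, C4 is a methylene end, and a cyano group stands at the end of the alcohol part of the ester. Two bonds form, C3-C6 and S7-C4. C6-C4 drops to a single bond and C3-N2 drops to a double bond. The product is a five-membered ring.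

The forecaster reasoned that the ester group on C6 would pull electron density out of the double bond. It reasoned that the empty orbital of the alkene would then be largest at C4. The forecaster argued that sulfur, a large atom with long bonds, could begin its contact with C4 at a long distance and still bond meaningfully. The forecaster thought that C3 would need a closer approach to C6 before that contact counted because carbon-carbon bonds were short and directional. A transition state with C3-C6 the shorter of the two forming bonds was expected, and both should be well stretched relative to the final bonds.

The forecaster judged partner A high in energy and reactive, and it judged the electron-poor alkene of partner B a well-matched partner. The forecaster inferred its figure for the barrier above the complex of the two partners from that pairing. The forecaster expected a strongly exothermic step because two strong bonds and a ring would be built from an unstable three-atom unit. It concluded that the transition state should come early along the path with long forming bonds.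

The calculation locates a saddle point with a single imaginary frequency of 352i cm-1. The path runs in one stage. At the transition state, the ester carbonyl group is s-trans to the reacting double bond C6-C4.

The first distance to check belongs to the carbon end of the three-atom unit. The optimised structure has C3-C6 at 2.30 Å at the transition state. The forecast of 2.25 Å for C3-C6 came out 0.05 Å too short, which counts as a hit. Next comes the contact at sulfur, with S7-C4 at 2.60 Å. The forecast of 2.55 Å for S7-C4 came out 0.05 Å too short, which counts as a hit. The finished ring has C3-C6 at 1.53 Å at the product end of the path and S7-C4 at 1.86 Å.

The height of the climb is the next question. The level is ωB97M-V/def2-TZVP//B3LYP-D3(BJ)/def2-SVP in the gas phase and the energies are given in electronic energy, unless something else is named; a barrier is counted from the complex of the two partners. The calculation gives a barrier in electronic energy above the complex of the two partners at ωB97M-V/def2-TZVP//B3LYP-D3(BJ)/def2-SVP in the gas phase that comes to 10.5 kcal/mol. The blind forecast of 14.0 kcal/mol for the barrier in electronic energy above the complex of the two partners at ωB97M-V/def2-TZVP//B3LYP-D3(BJ)/def2-SVP in the gas phase came out 3.5 kcal/mol too high. The whole step comes with a -42.5 kcal/mol reaction energy in electronic energy between the minima at the two ends of the path at ωB97M-V/def2-TZVP//B3LYP-D3(BJ)/def2-SVP in the gas phase.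

What the climb is spent on can be split by partner. The electronic distortion energy of partner B at B3LYP-D3(BJ)/def2-SVP in the gas phase, 5.2 kcal/mol, is smaller than that of partner A, 13.5 kcal/mol. Set against that cost is an electronic interaction energy of -18.9 kcal/mol between the two distorted partners at the transition state at B3LYP-D3(BJ)/def2-SVP in the gas phase.

The frontier orbitals give a further view of the pair. Partner A has the HOMO of partner A at -6.3 eV at B3LYP-D3(BJ)/def2-SVP and the LUMO of partner A at -0.7 eV at B3LYP-D3(BJ)/def2-SVP. Partner B has the HOMO of partner B at -8.2 eV at B3LYP-D3(BJ)/def2-SVP and the LUMO of partner B at -1.9 eV at B3LYP-D3(BJ)/def2-SVP. The gap from the HOMO of partner B to the LUMO of partner A at B3LYP-D3(BJ)/def2-SVP, 7.6 eV, is larger than the gap from the HOMO of partner A to the LUMO of partner B at B3LYP-D3(BJ)/def2-SVP, 4.3 eV.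

The flow of charge and the state of the bonds remain. Bond orders are Wiberg bond orders in the IAO basis and charges are IAO charges, at B3LYP-D3(BJ)/def2-SVP. Across the pair, partner A has given up 0.12 e of charge at the transition state, and partner B has taken up 0.12 e of charge at the transition state. Of the stretching of the two forming bonds in the imaginary mode, C3-C6 makes up 77%. The forming bonds come with C3-C6 with a bond order of 0.25 at the transition state and S7-C4 with a bond order of 0.34. The multiple bonds of the partners come with C3-N2 with a bond order of 2.27 and C6-C4 with a bond order of 1.57. C3-C6 has covered 26% of the way to its product bond order, and S7-C4 has covered 33% of the way to its product bond order. The two forming bonds have made 29% of their change in bond order on average. The blind forecast that the transition state would be early holds: the transition state is early.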